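Student: If a paper quotes a barrier for this acyl shift, how much does that number depend on the level that produced it?

Tutor: Let us look at the step before we look at any energy. The reactant is `O=CC[C:4](=O)[O:2][C-:8]=[NH2+:9]`. The carbonyl carbon C4 carries its own doubly bonded oxygen, a methylene group that leads on to an aldehyde, and the ester-type oxygen O2. On the other side of O2 sits C8, drawn with a negative formal charge and joined by a double bond to N9, which bears two hydrogens and a positive formal charge. The product is `O=CC[C:4](=O)[C:8](=[O:2])[NH2:9]`. There C4 is attached directly to C8, and C8 is now an amide carbon with O2 as its carbonyl oxygen and N9 as a neutral amino group.

Reading one drawing against the other, the acyl group moves from oxygen to the neighbouring carbon. C8-C4 forms. C4-O2 breaks. C8-O2 rises to a double bond, and C8-N9 drops to a single bond. At the saddle point the reacting atoms C4, O2 and C8 form a ring of three atoms.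

Now your question can be put sharply. How high is the climb to that saddle point, and by how much does the figure move when the same structures are handed to another level?

A convention must be fixed beforehand: energies are given in electronic energy at B3LYP-D3(BJ)/def2-SVP in the gas phase, unless something else is named, and a barrier is counted from the minimum at the reactant end of the path. The saddle point and the minima on both sides were optimised at that level, and each other level is a single point on those structures.

With the convention in place, the answer for the climb is this: keeping the structures of the saddle point and of the minima on both sides as B3LYP-D3(BJ)/def2-SVP gave them, the barrier in electronic energy above the minimum at the reactant end of the path in the gas phase is 20.4 kcal/mol at B3LYP-D3(BJ)/def2-SVP, 20.1 kcal/mol at B3LYP/def2-SVP and 21.0 kcal/mol at M06-2X/def2-TZVP.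

Take the two other levels in turn, beginning with the one that keeps the basis set. There, in electronic energy in the gas phase, the change from B3LYP-D3(BJ)/def2-SVP to B3LYP/def2-SVP//B3LYP-D3(BJ)/def2-SVP moves the barrier, counted from the minimum at the reactant end of the path, by 0.3 kcal/mol, which counts as about the same.

Next comes the level that differs in both respects. Here, in electronic energy in the gas phase, the change from B3LYP-D3(BJ)/def2-SVP to M06-2X/def2-TZVP//B3LYP-D3(BJ)/def2-SVP moves the barrier, counted from the minimum at the reactant end of the path, by 0.6 kcal/mol, which counts as about the same.

What about the energy between the two ends of the path? The geometry's own level yields a reaction energy of -39.3 kcal/mol in electronic energy between the minima at the two ends of the path at B3LYP-D3(BJ)/def2-SVP in the gas phase. The single points of the second level come to a reaction energy of -38.7 kcal/mol in electronic energy between the minima at the two ends of the path at B3LYP/def2-SVP//B3LYP-D3(BJ)/def2-SVP in the gas phase. For the third level the result is a reaction energy of -35.9 kcal/mol in electronic energy between the minima at the two ends of the path at M06-2X/def2-TZVP//B3LYP-D3(BJ)/def2-SVP in the gas phase.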